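The question is how the four rival paths from one diene and one alkene compare in barrier and in the build of their transition states.

The same two starting structures stand at the head of all four paths: the diene `Cl[C:4]([CH:8]=[CH2:6])=[CH2:2]`, with its chlorine on C4, and the alkene `CO/[CH:3]=[CH:9]/C=O`, with the methoxy group on C3 and the formyl group on C9. The diene's ends are C2 and C6; the alkene's ends are C3 and C9. What differs is how these ends pair up. On the para paths, `Cl[C:4]([CH:8]=[CH2:6])=[CH2:2].CO/[CH:3]=[CH:9]/C=O>>CO[C@@H:3]1[CH2:2][C:4](Cl)=[CH:8][CH2:6][C@H:9]1C=O`, C2-C3 and C6-C9 form. On the meta paths, `Cl[C:4]([CH:8]=[CH2:6])=[CH2:2].CO/[CH:3]=[CH:9]/C=O>>CO[C@@H:3]1[CH2:6][CH:8]=[C:4](Cl)[CH2:2][C@H:9]1C=O`, C6-C3 and C2-C9 form. Common to all four, C8-C4 rises to a double bond, and C6-C8, C4-C2 and C9-C3 each drop to a single bond. Either pairing comes in an endo and an exo form, which gives the names exo para, endo meta, endo para and exo meta. At each transition state the reacting atoms form a ring of six atoms, and in all four the formyl group's carbonyl lies s-cis to the reacting C9-C3 double bond.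

Three questions stand open. How far has each new bond come at each transition state? How high is each barrier? Does any path stand apart from its rivals?

For the progress of the bonds, bond orders are Wiberg bond orders in the IAO basis, at B3LYP-D3(BJ)/def2-SVP. Take the exo para path, where the new bonds are C6-C9 and C2-C3. C6-C9 stands at 27% of its change in bond order at the transition state of the exo para path, and C2-C3 stands at 53% of its change in bond order. On average the two forming bonds stand at 40% of their change in bond order. How high does this transition state stand? Here what follows is electronic energy at ωB97M-V/def2-TZVP on geometries from B3LYP-D3(BJ)/def2-SVP in the gas phase wherever nothing else is named, with each barrier counted from the separated molecules. The exo para path has a barrier of 24.2 kcal/mol in electronic energy above the separated molecules at ωB97M-V/def2-TZVP//B3LYP-D3(BJ)/def2-SVP in the gas phase on the exo para path.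

The endo meta path pairs the ends the other way, with C6-C3 and C2-C9 as its new bonds. C6-C3 stands at 47% of its change in bond order at the transition state of the endo meta path, and C2-C9 stands at 32% of its change in bond order. On average the two forming bonds stand at 40% of their change in bond order. This path has a barrier of 25.4 kcal/mol in electronic energy above the separated molecules at ωB97M-V/def2-TZVP//B3LYP-D3(BJ)/def2-SVP in the gas phase on the endo meta path.

The endo para path makes the bonds of the exo para path. C6-C9 stands at 27% of its change in bond order at the transition state of the endo para path, and C2-C3 stands at 51% of its change in bond order. On average the two forming bonds stand at 39% of their change in bond order. This path comes to a barrier of 24.9 kcal/mol in electronic energy above the separated molecules at ωB97M-V/def2-TZVP//B3LYP-D3(BJ)/def2-SVP in the gas phase on the endo para path.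

The exo meta path makes the bonds of the endo meta path. C6-C3 stands at 47% of its change in bond order at the transition state of the exo meta path, and C2-C9 stands at 35% of its change in bond order. On average the two forming bonds stand at 41% of their change in bond order. This path shows a barrier of 24.2 kcal/mol in electronic energy above the separated molecules at ωB97M-V/def2-TZVP//B3LYP-D3(BJ)/def2-SVP in the gas phase on the exo meta path.

Now the verdict, beginning with the two exo paths. The barrier in electronic energy above the separated molecules at ωB97M-V/def2-TZVP//B3LYP-D3(BJ)/def2-SVP in the gas phase of the exo para path and that of the exo meta path lie 0.0 kcal/mol apart, which counts as about the same. On these computed barriers, the exo meta path and the exo para path lie too close to name a winner. Between the two meta paths, the barrier in electronic energy above the separated molecules at ωB97M-V/def2-TZVP//B3LYP-D3(BJ)/def2-SVP in the gas phase on the endo meta path, 25.4 kcal/mol, is higher than that on the exo meta path, 24.2 kcal/mol. The two endo paths stand as follows: the barrier in electronic energy above the separated molecules at ωB97M-V/def2-TZVP//B3LYP-D3(BJ)/def2-SVP in the gas phase on the endo para path, 24.9 kcal/mol, and that on the endo meta path, 25.4 kcal/mol, are about the same. Across the pairings, the barrier in electronic energy above the separated molecules at ωB97M-V/def2-TZVP//B3LYP-D3(BJ)/def2-SVP in the gas phase of the exo meta path and that of the endo para path lie 0.7 kcal/mol apart, which counts as about the same. The four barriers span a range of 1.2 kcal/mol between the lowest and the highest value of the barrier in electronic energy above the separated molecules at ωB97M-V/def2-TZVP//B3LYP-D3(BJ)/def2-SVP in the gas phase in the series.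

What of the products? In rising order of the reaction energy in electronic energy between the separate, relaxed molecules of the two sides at ωB97M-V/def2-TZVP//B3LYP-D3(BJ)/def2-SVP in the gas phase: the endo meta path, -38.9 kcal/mol, and the endo para path, -38.9 kcal/mol, and the exo meta path, -38.9 kcal/mol, and the exo para path, -38.9 kcal/mol, about the same.

How evenly do the two new bonds grow at each transition state? In rising order of the synchronicity at the transition state: the exo para path, 0.67, and the endo para path, 0.69, about the same; the endo meta path, 0.81, and the exo meta path, 0.86, about the same. Which new bond has come further? At the transition state of the exo para path, C2-C3 is further along than C6-C9, and C2-C3 is further along than C6-C9 at the transition state of the endo para path. On the endo meta path, C6-C3 is further along than C2-C9 at the transition state of the endo meta path. Where does each transition state stand along its path? The transition state of the exo para path is early, and the transition state of the endo para path is early. In the meta pair, the transition state of the endo meta path is early, and the transition state of the exo meta path is central.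

How far do the two exo barriers hang on the method? The exo meta path has a barrier of 17.0 kcal/mol in electronic energy above the separated molecules at B3LYP-D3(BJ)/def2-SVP in the gas phase on the exo meta path. The exo para path has a barrier of 17.2 kcal/mol in electronic energy above the separated molecules at B3LYP-D3(BJ)/def2-SVP in the gas phase on the exo para path.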